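Which bonds have to be made and broken in `C[C:1]#[N+:2][CH-:5]/[CH:6]=[C:3](/c1ccccc1F)[CH3:9]>>C/[CH:1]=[N:2]/[CH:5]=[CH:6]\[C:3](c1ccccc1F)=[CH2:9]`?

H9-C1 is the bond to make and H9-C9 the bond to break. As drawn, from left to right, this step is a [1,6] shift of hydrogen from a methyl group, cis to the dipole on the far carbon of the vinyl group, to the nitrile carbon of a C-vinyl nitrile ylide, giving a 2-azatriene. The reactant is an open chain that carries two formal charges. The nitrile carbon C1 bears a methyl group and holds no hydrogen. N2 carries the positive charge and is bonded to C5, which holds the negative charge and one hydrogen. C6 bears one hydrogen and is double-bonded to C3. C3 bears an ortho-fluorophenyl group and the methyl carbon C9, which holds H9 and two further hydrogens. In the product H9 passes from C9 to C1, and C1 carries the methyl group, the former H9 and a double bond to nitrogen in place of the triple bond. C9 is a methylene end in the product, and C9-C3 rises to a double bond. C3-C6 drops to a single bond, and C6-C5 rises to a double bond. The product carries no formal charge.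

The zero of every barrier is the reactant at its lowest located minimum; one level serves throughout, B3LYP-D3(BJ)/def2-SVP, and the energies are electronic; the geometries are those optimised in the gas phase, and a solvent model enters by single-point energies on them. This step's barrier is 13.1 kcal/mol in the gas phase and 13.8 kcal/mol in a conductor-like polarizable continuum model of toluene, and the shift is +0.7 kcal/mol. With 166 steps of this class counted, a median shift of +0.6 kcal/mol is found, and a span of +0.4 kcal/mol to +0.8 kcal/mol for eight of ten; this step, itself counted, lies within that span. Where a further step of this class comes in, add 0.6 kcal/mol to the value in the gas phase, and the result estimates that step's barrier in the conductor-like model of toluene; the margin on that is 0.2 kcal/mol, the span's greatest distance from the median; the margin takes up the spread of the shift: how near a continuum model comes to a real solvent is another matter. On the present step 13.1 kcal/mol plus 0.6 kcal/mol comes out at 13.7 kcal/mol, while the conductor-like model of toluene gives 13.8 kcal/mol, a distance of 0.1 kcal/mol, inside the margin; without the 0.6 kcal/mol of the rule the gap is 0.7 kcal/mol.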